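The forecaster pictured two hydrogens leaving one ring: `C[C:4]1=[C:9](c2cccc(F)c2)[CH2:8]C[CH2:1]1>>C[C:4]1=[CH:1]C[CH:8]=[C:9]1c1cccc(F)c1.[H][H]`. The step drawn here, read from left to right, is a loss of dihydrogen from a five-membered ring (a 1,4-elimination across the ring).

I read the drawing before anything else. C1 carries H1. C8 carries H8. Both carbons flank the C9-C4 double bond, with the methyl group on C4 and the aryl group on C9. Which bonds must change? H8-H1 forms. H8-C8 breaks, and so does C1-H1. In the drawn product, C8-C9 rises to a double bond. C4-C1 rises to a double bond. C9-C4 drops to a single bond.

Now the forecast, step by step. The forecaster pictured the two carbon-hydrogen bonds stretching while the pi bond shifted. It reasoned that electrons would move in a cyclic array. It reasoned that two carbon-hydrogen bonds would be traded for one hydrogen-hydrogen bond and one extra carbon-carbon pi bond. The forecaster argued that conjugation of the new diene with the aryl group would recover only some of that cost. It reasoned that the two hydrogens would have to come within bonding distance on carbons held apart by the ring. The forecaster concluded that this demand would set the height of the barrier.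

The two sides of the ring came next. The forecaster reasoned that the aryl group would help unsaturation at C8 slightly beyond what the methyl group would do at C1. It expected H8-C8 to stretch a little further than C1-H1. The forecaster expected a nearly symmetric geometry. The forecaster reasoned that the energy cost would displace the transition state toward the product. It argued that the cyclic character would keep that shift in check. The forecaster expected a central transition state.

I leave the forecast there and turn to the calculation. Energy comes first, and I fix its terms: unless the sentence names something else, read every energy as electronic energy at M06-2X/def2-TZVP on geometries from B3LYP-D3(BJ)/def2-SVP in the gas phase and every barrier as measured from the minimum at the reactant end of the path. The climb comes out as a 65.8 kcal/mol barrier at M06-2X/def2-TZVP//B3LYP-D3(BJ)/def2-SVP in the gas phase, in electronic energy, above the minimum at the reactant end of the path. The blind forecast of 60.0 kcal/mol for the barrier in electronic energy above the minimum at the reactant end of the path at M06-2X/def2-TZVP//B3LYP-D3(BJ)/def2-SVP in the gas phase came out 5.8 kcal/mol too low. The overall balance of the step is a reaction energy of 31.3 kcal/mol at M06-2X/def2-TZVP//B3LYP-D3(BJ)/def2-SVP in the gas phase, in electronic energy, between the minima at the two ends of the path.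

Geometry now. I begin on the C8 side with H8-C8 at 1.11 Å at the reactant end of the path. Next comes H8-C8 at 1.57 Å at the transition state. The forecast of 1.48 Å for H8-C8 came out 0.09 Å too short, which counts as a hit. I cross the ring to the C1 side, which starts with C1-H1 at 1.11 Å at the reactant end of the path. The optimised structure then has C1-H1 at 1.59 Å at the transition state. The forecast of 1.45 Å for C1-H1 came out 0.14 Å too short. I set the two breaking bonds side by side: H8-C8 at the transition state, 1.57 Å, and C1-H1, 1.59 Å, are about the same. The two hydrogens show H8-H1 at 0.99 Å at the transition state, and then H8-H1 at 0.76 Å at the product end of the path.

I need one more convention: charges are IAO charges and bond orders are Wiberg bond orders in the IAO basis, at B3LYP-D3(BJ)/def2-SVP. The three bonds in play show an H8-H1 bond order of 0.49 at the transition state, an H8-C8 bond order of 0.40 and a C1-H1 bond order of 0.39. The ring carries a C8-C9 bond order of 1.34, a C4-C1 bond order of 1.38 and a C9-C4 bond order of 1.40.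

Charges next, one hydrogen at a time. I start from H8 with a charge of 0.12 e at the reactant end of the path and arrive at H8 with a charge of 0.00 e at the transition state. On the other side I start from H1 with a charge of 0.12 e at the reactant end of the path and arrive at H1 with a charge of 0.01 e at the transition state.

Now the shape of the path. The path runs in one stage. Along the path C1-H1 and H8-C8 change together. C1-H1 and H8-C8 are about equally far along at the transition state.

Last question: where does the transition state stand? H8-H1 stands at 49% of its change in bond order at the transition state. H8-C8 stands at 58% of its change in bond order, and C1-H1 stands at 59% of its change in bond order. On average the three forming and breaking bonds stand at 55% of their change in bond order, and the calculation adds a synchronicity of 0.94 at the transition state. The blind forecast that the transition state would be central holds: the transition state is central.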